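`CS[c:3]1o[cH:9][cH:7][cH:4]1.C/[CH:5]=[CH:1]\C#N`

What changes along with the barrier when the group on C3 of the furan is swapped in this cycloaddition?

Let us begin at that one position. C3 is a ring carbon next to the ring oxygen, and it carries one of four groups: methylthio in `CSc1ccco1`, methoxy in `COc1ccco1`, bromo in `Brc1ccco1` or chloro in `Clc1ccco1`. The partner is the same each time, `C/[CH:5]=[CH:1]\C#N`, whose double bond joins C5, which bears the methyl group, to C1, which bears the cyano group.

Everything else is shared, and one member's labelled reaction can stand for the change in all of them: `CS[c:3]1o[cH:9][cH:7][cH:4]1.C/[CH:5]=[CH:1]\C#N>>CS[C@:3]12O[C@H:9]([CH:7]=[CH:4]1)[C@H:1](C#N)[C@@H:5]2C`. Two bonds form, C3-C5 and C9-C1, where C9 is the other ring carbon next to the ring oxygen. C4-C7 rises to a double bond, while C3-C4, C7-C9 and C5-C1 each drop to a single bond. The ring oxygen stays bonded to C3 and C9. The reacting atoms form a ring of six atoms at the transition state in every member.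

Now see where the difference sits. The varied group stands directly on C3, a reacting atom, and C9 carries a hydrogen in all four. As drawn, the members fall into two pairs. In the methylthio and methoxy members, C3 is bonded to a sulfur or an oxygen that carries a methyl group. In the bromo and chloro members, C3 is bonded to a single halogen atom.

That leaves three questions. How high is each barrier? How do the reaction energies line up? And what do the forming bonds look like at the transition state?

Unless something else is named, an energy here is an electronic energy at ωB97M-V/def2-TZVP on geometries from B3LYP-D3(BJ)/def2-SVP in the gas phase, and a barrier is counted from the separated molecules. For the pair with sulfur and oxygen on the ring, the barrier in electronic energy above the separated molecules at ωB97M-V/def2-TZVP//B3LYP-D3(BJ)/def2-SVP in the gas phase for the methylthio member, 20.8 kcal/mol, and that for the methoxy member, 20.4 kcal/mol, are about the same. For the pair with bromine and chlorine, the barrier in electronic energy above the separated molecules at ωB97M-V/def2-TZVP//B3LYP-D3(BJ)/def2-SVP in the gas phase for the bromo member, 19.7 kcal/mol, and that for the chloro member, 19.8 kcal/mol, are about the same. Across all four, the calculation finds a range of 1.1 kcal/mol between the lowest and the highest value of the barrier in electronic energy above the separated molecules at ωB97M-V/def2-TZVP//B3LYP-D3(BJ)/def2-SVP in the gas phase in the series.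

Next comes the whole reaction, from the two reactants to the product. How do the members stand on that measure?

In rising order of the reaction energy in electronic energy between the separate, relaxed molecules of the two sides at ωB97M-V/def2-TZVP//B3LYP-D3(BJ)/def2-SVP in the gas phase: the methoxy member, -16.3 kcal/mol, and the bromo member, -15.6 kcal/mol, and the chloro member, -15.6 kcal/mol, about the same; the methylthio member, -13.5 kcal/mol.

Turn now to the transition state itself. The transition state is central in all four members. What are the distances across the two forming bonds? For C3-C5, the bond at the carbon with the group, the optimised structures have a C3-C5 distance of 2.04 Å at the transition state of the methylthio member and a C3-C5 distance of 2.05 Å at the transition state of the methoxy member. The same bond also comes out with a C3-C5 distance of 2.02 Å at the transition state of the bromo member and a C3-C5 distance of 2.02 Å at the transition state of the chloro member. For the other forming bond, C9-C1, the members line up like this: in rising order of the length of C9-C1 at the transition state: the methylthio member, 2.18 Å, and the methoxy member, 2.19 Å, about the same; the bromo member, 2.23 Å, and the chloro member, 2.24 Å, about the same.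

A distance is one measure of a forming bond, and bond order is another. Here, by bond order is meant the Wiberg bond order in the IAO basis, at B3LYP-D3(BJ)/def2-SVP. In the pair with sulfur and oxygen, the two forming bonds have made 47% of their change in bond order on average at the transition state of the methylthio member, and the two forming bonds have made 45% of their change in bond order on average at the transition state of the methoxy member. In the pair with bromine and chlorine, the two forming bonds have made 45% of their change in bond order on average at the transition state of the bromo member, and the two forming bonds have made 45% of their change in bond order on average at the transition state of the chloro member.

One last question: how evenly do the two bonds change? The calculation has a synchronicity of 0.90 at the transition state of the methylthio member and a synchronicity of 0.91 at the transition state of the methoxy member. Beside these stand a synchronicity of 0.86 at the transition state of the bromo member and a synchronicity of 0.86 at the transition state of the chloro member.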